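Start with what hangs on the reacting atoms in `CC(C)(C)[NH2+:9][BH3-:7].C[C:8](C(F)(F)F)=[O:3]>>CC(C)(C)[NH:9][BH2:7].C[C@@H:8](C(F)(F)F)[OH:3]`. N9 carries a tert-butyl group, B7, H9 and one further unnamed hydrogen, and it is drawn with a formal plus charge. B7 carries H7 and two further unnamed hydrogens, and it is drawn with a formal minus charge. C8, the carbonyl carbon of the ketone, carries a methyl group and a trifluoromethyl group, and it is double-bonded to O3, which has no other neighbour.

The step drawn here, read from left to right, is a transfer of two hydrogens from an amine borane to a carbonyl group.

Note where the two hydrogens start: H7 on boron, H9 on the neighbouring nitrogen, in `[BH3-:7][NH2+:9]C(C)(C)C`. Their destinations are the two ends of the carbonyl group in `C[C:8](=[O:3])C(F)(F)F`. Neither molecule contains a ring, and each is neutral overall. Two bonds break and two form. B7-H7 breaks and H7-C8 forms, which carries the hydrogen from boron to carbon. H9-N9 breaks and H9-O3 forms, which carries the hydrogen from nitrogen to oxygen. C8-O3 drops to a single bond. B7-N9 is drawn as a single bond on both sides of the arrow. No bond to the tert-butyl, methyl or trifluoromethyl group is on the list of changes.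

On the right, `[BH2:7][NH:9]C(C)(C)C` carries no formal charges: N9 now bears one hydrogen beside its tert-butyl group and B7, and B7 bears two hydrogens. The other product is the alcohol `C[C@H:8]([OH:3])C(F)(F)F`, in which C8 has gained H7 and is drawn as a stereocentre, and O3 now bears the former H9.

Geometries from B3LYP-D3(BJ)/def2-SVP; on them electronic energies in the gas phase, barriers from the complex of the two partners. Counted from the separated molecules this step's barrier at B3LYP/def2-SVP is negative, -0.6 kcal/mol: the two first bind to a complex 7.2 kcal/mol below them, and the saddle point still lies below where they started; so the barriers here count from that complex. Keep basis-set superposition in mind: with a double-zeta basis, partners that sit close use each other's basis functions, so the complex and the saddle point both come out a few kcal/mol too low relative to the separated molecules.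

Between B3LYP/def2-SVP and B3LYP-D3(BJ)/def2-SVP this step's barrier moves by -1.6 kcal/mol: from 6.6 kcal/mol to 5.0 kcal/mol. The 155 steps of its class computed alike show -1.3 kcal/mol in the median for that change, eight of ten between -2.3 kcal/mol and -0.7 kcal/mol: this step lies inside that span. Add the class's median to a barrier at B3LYP/def2-SVP: in eight of ten or more of these steps the sum lay within 1.0 kcal/mol of the barrier at B3LYP-D3(BJ)/def2-SVP; on a next step of the class allow for as much. On this step itself 6.6 kcal/mol with the median added gives 5.3 kcal/mol, 0.3 kcal/mol from the 5.0 kcal/mol at B3LYP-D3(BJ)/def2-SVP: within that allowance; with nothing added the two barriers lie 1.6 kcal/mol apart; this step is one of the 155 steps counted.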